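What can be read off the drawing before anything is claimed? The azide `[N-]=[N+]=Nc1cccc(F)c1` meets the alkene `CC(C)=COC(F)(F)F`, and the reaction as drawn is `Fc1cccc([N:4]=[N+:6]=[N-:8])c1.C[C:5](C)=[CH:7]OC(F)(F)F>>C[C:5]1(C)[N:8]=[N:6][N:4](c2cccc(F)c2)[C@@H:7]1OC(F)(F)F`. N4 carries the fluorinated aryl ring and N8 is the terminal nitrogen. C5 carries two methyl groups. C7 carries one hydrogen and the group that varies: here trifluoromethoxy, with its oxygen bonded directly to C7. The second alkene is `CC(C)=CCC#N`, reacting as `Fc1cccc([N:4]=[N+:6]=[N-:8])c1.C[C:5](C)=[CH:7]CC#N>>C[C:5]1(C)[N:8]=[N:6][N:4](c2cccc(F)c2)[C@H:7]1CC#N`, and its cyanomethyl group places a methylene carbon between C7 and the cyano group. Two bonds form, N4-C7 and N8-C5, and a ring of five atoms closes. The varied group therefore sits on an atom that gains a bond.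

What should a change on that atom do to the barrier? From these structures one would expect the cyanomethyl group to leave the alkene close to a plain trialkyl alkene, since it should not conjugate with the double bond. The forecaster reasoned that the oxygen on C7 would raise the occupied π level somewhat and polarize the double bond strongly. It thought that the oxygen would also lower the empty π level of the alkene. The forecaster concluded that the trifluoromethoxy member would have the lower barrier and would lie below the other by a definite gap.

The setting, unless another is named: electronic energy, ωB97M-V/def2-TZVP//B3LYP-D3(BJ)/def2-SVP, the gas phase, with a barrier measured from the separated molecules. The order of the two barriers: the blind forecast that the trifluoromethoxy member would have the lower barrier does not hold: the barrier in electronic energy above the separated molecules at ωB97M-V/def2-TZVP//B3LYP-D3(BJ)/def2-SVP in the gas phase for the cyanomethyl member, 19.9 kcal/mol, is lower than that for the trifluoromethoxy member, 21.8 kcal/mol. The blind forecast of 2.0 kcal/mol for the gap by which the trifluoromethoxy member would lie below the other, both barriers taken in electronic energy above the separated molecules at ωB97M-V/def2-TZVP//B3LYP-D3(BJ)/def2-SVP in the gas phase, came out 3.9 kcal/mol too large. Stated directly, the barrier in electronic energy above the separated molecules at ωB97M-V/def2-TZVP//B3LYP-D3(BJ)/def2-SVP in the gas phase of the trifluoromethoxy member lies 1.9 kcal/mol above that of the cyanomethyl member.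

What has to be known next is what each transition state looks like, and two terms need fixing before it can be read: by bond order is meant the Wiberg bond order in the IAO basis, by charge the IAO charge, at B3LYP-D3(BJ)/def2-SVP. Where do the two members stand on the path? The transition state is early in both members.

The varied group stands on C7. The bonds to ask about are therefore N4-C7, at that atom, and then N8-C5, at the other end of the alkene. Take the trifluoromethoxy member: N4-C7 at the transition state of the trifluoromethoxy member, 2.19 Å, is longer than N8-C5, 2.09 Å. Its partner shows the same pair of bonds: N4-C7 at the transition state of the cyanomethyl member, 2.18 Å, is longer than N8-C5, 2.10 Å. Set side by side, the two members are about the same in the N4-C7 distance, the N8-C5 distance, the charge on N4, the charge on N8 and the charge on C5, all at the transition state.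

One reacting atom is still open, the one that bears the varied group. What charge sits there? The charge on C7 at the transition state of the cyanomethyl member, -0.10 e, is more negative than that at the transition state of the trifluoromethoxy member, 0.06 e.

Where does the step end? The reaction energy in electronic energy between the separate, relaxed molecules of the two sides at ωB97M-V/def2-TZVP//B3LYP-D3(BJ)/def2-SVP in the gas phase for the cyanomethyl member, -32.8 kcal/mol, is higher than that for the trifluoromethoxy member, -34.2 kcal/mol.

One last question: what do the two barriers come to at the other level? The barrier in electronic energy above the separated molecules at B3LYP-D3(BJ)/def2-SVP in the gas phase for the trifluoromethoxy member, 15.3 kcal/mol, is higher than that for the cyanomethyl member, 13.1 kcal/mol.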